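`CC(C)C[CH2:4][C:5](=O)[N:8]=[N+:7]=[N-:6]>>CC(C)C[CH2:4][N:8]=[C:5]=O.[N:7]#[N:6]`

`CC(=O)OC[CH2:4][C:5](=O)[N:8]=[N+:7]=[N-:6]>>CC(=O)OC[CH2:4][N:8]=[C:5]=O.[N:7]#[N:6]`

As drawn, from left to right, either reaction is a Curtius rearrangement.

Same core in both: an acyl azide. C5 is the carbonyl carbon, bonded to the methylene carbon C4 and to the azide chain N8, N7, N6, with the formal plus charge on N7 and the formal minus charge on N6. The bond changes are identical for the isobutyl member and the acetoxymethyl member. C4-C5 breaks and C4-N8 forms, so C4 ends up on nitrogen. N8-N7 breaks, which leaves N7 and N6 as molecular nitrogen. C5-N8 rises to a double bond, and N7-N6, drawn double in the azide, is drawn triple in the product. The one change from member to member is the group on C4. In the isobutyl member it is an isobutyl group: a methylene joined to a carbon bearing two methyl groups. In the acetoxymethyl member it is an acetoxymethyl group: a methylene joined to the oxygen of an acetate ester. Either group sits directly on C4, a reacting atom, and none of its own bonds changes. The products are molecular nitrogen and an isocyanate carrying the group on C4, with N8 between C4 and C5.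

Electronic energy and the gas phase hold for every barrier here; which barrier is the lower is said only for gaps over 1.0 kcal/mol; for either member a barrier is the height above the reactant at its lowest located minimum; each structure is the one optimised at B3LYP-D3(BJ)/def2-SVP, whatever the level of its energy.

For the isobutyl member the barrier at B3LYP-D3(BJ)/def2-SVP is 35.3 kcal/mol, for the acetoxymethyl member it is 36.1 kcal/mol: the two lie 0.8 kcal/mol apart, too close to call.

The barriers at B3LYP-D3(BJ)/def2-TZVP are 29.7 kcal/mol for the isobutyl member and 31.0 kcal/mol for the acetoxymethyl member, a gap of 1.3 kcal/mol with the isobutyl member as the lower.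

The barriers move by -5.6 kcal/mol for the isobutyl member and by -5.1 kcal/mol for the acetoxymethyl member between B3LYP-D3(BJ)/def2-SVP and B3LYP-D3(BJ)/def2-TZVP; the gap, the acetoxymethyl member's barrier less the isobutyl member's, goes from +0.8 kcal/mol to +1.3 kcal/mol: a move of 0.5 kcal/mol.

Across 297 counted pairs of 203 reactions in this class, the sizes of the moves have these medians: 5.7 kcal/mol for a barrier, 0.2 kcal/mol for a gap; for eight of ten gaps the move is 0.6 kcal/mol or less; of the 146 pairs whose gap is called at B3LYP-D3(BJ)/def2-SVP, the order is kept at B3LYP-D3(BJ)/def2-TZVP by 129, turned round by none and too close to call for 17; this pair is among those counted.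

As for a further pair of this class, carry the gap over from B3LYP-D3(BJ)/def2-SVP to B3LYP-D3(BJ)/def2-TZVP unchanged and allow 0.6 kcal/mol, which covers eight cases of ten; the barriers themselves move at least twice as far: 5.7 kcal/mol in the median against 0.2 kcal/mol; what is counted is how the change of level carries through a pair, not the error of either level.

The gap of this pair moves by 0.5 kcal/mol, which lies within the 0.6 kcal/mol of eight in ten; too close to call at B3LYP-D3(BJ)/def2-SVP, the pair's order is called at B3LYP-D3(BJ)/def2-TZVP: the isobutyl member has the lower barrier.

How often such an estimate holds was counted on some computed cases of the class; for further cases it may hold less often.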